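`CO[C@@H:4]1[C:5](=O)[CH:2]=[C:1]1c1ccco1`

Look at the four-membered ring as drawn, and start with what sits on it. C4 carries a methoxy group and one hydrogen. Its neighbour C5 is the carbonyl carbon of the ring. On the other side of the ring, C1 carries the furan ring and C2 carries a single hydrogen, and these two carbons share the ring's double bond.

So what has to happen? C5-C4 breaks. C5-C2 rises to a double bond, C1-C4 rises to a double bond, and C2-C1 drops to a single bond. You finish with an open chain: a ketene at its C2 and C5 end, and a new alkene between C4 and C1.

Where, then, is the fork? You will find it in the geometry of that new alkene, and the list of changing bonds is the same for both paths. The E-alkene path runs `CO[C@@H:4]1[C:5](=O)[CH:2]=[C:1]1c1ccco1>>CO/[CH:4]=[C:1](/c1ccco1)[CH:2]=[C:5]=O`. The Z-alkene path runs `CO[C@H:4]1[C:5](=O)[CH:2]=[C:1]1c1ccco1>>CO/[CH:4]=[C:1](\c1ccco1)[CH:2]=[C:5]=O`. Read C4 in the two reactants and you see opposite senses drawn there, which makes them mirror images. The hand drawn is arbitrary, and either enantiomer can take either path. Now look across the new double bond. The methoxy group ends on the side of C2 in the E-alkene and on the opposite side in the Z-alkene.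

What would you expect from the structures alone? The forecaster reasoned that this is a conrotatory four-electron ring opening. It reasoned that the two senses of turning would send the methoxy group inward toward the forming ketene or outward away from it. The E-alkene should come from the inward turn and the Z-alkene from the outward turn. The forecaster thought that an inward methoxy group would push its lone pair into the region of the filled orbital of the breaking bond. It expected that group to pass close to C2 and C5 as well. Both effects should add to the barrier of the inward path. The forecaster reasoned that an outward methoxy group would let its lone pair stabilise the emerging ends of the bond. The forecaster expected that the outward path to the Z-alkene would have the lower barrier, and it also guessed a size for the gap.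

The level is ωB97M-V/def2-TZVP//B3LYP-D3(BJ)/def2-SVP in the gas phase and the energies are given in electronic energy, unless something else is named; a barrier is counted from the reactant at its lowest located minimum. On the order of the two barriers: the blind forecast that the Z-alkene path would have the lower barrier holds: the barrier in electronic energy above the reactant at its lowest located minimum at ωB97M-V/def2-TZVP//B3LYP-D3(BJ)/def2-SVP in the gas phase on the E-alkene path, 38.1 kcal/mol, is higher than that on the Z-alkene path, 25.7 kcal/mol. The blind forecast of 6.0 kcal/mol for the gap by which the Z-alkene path would lie below the other, both barriers taken in electronic energy above the reactant at its lowest located minimum at ωB97M-V/def2-TZVP//B3LYP-D3(BJ)/def2-SVP in the gas phase, came out 6.4 kcal/mol too small.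

Set the two saddle points side by side and the barrier in electronic energy above the reactant at its lowest located minimum at ωB97M-V/def2-TZVP//B3LYP-D3(BJ)/def2-SVP in the gas phase of the E-alkene path lies 12.4 kcal/mol above that of the Z-alkene path. The Z-alkene path is favoured over the E-alkene path, of the paths computed.

What can you say about the two transition states themselves? The charges are IAO charges and the bond orders are of Wiberg's kind, in the IAO basis, at B3LYP-D3(BJ)/def2-SVP. Where does each one stand between reactant and product? The transition state is central in both paths. Now take the breaking bond, and ask how far it has gone and what charge each of its two carbons holds. The two paths are about the same in the share of its change in bond order that C5-C4 has made, the charge on C5 and the charge on C4, all at the transition state.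

Turn next to the ends of the paths, where the ketene and the alkene stand complete. For these two products, the reaction energy in electronic energy between the separate, relaxed molecules of the two sides at ωB97M-V/def2-TZVP//B3LYP-D3(BJ)/def2-SVP in the gas phase on the E-alkene path, -1.6 kcal/mol, is lower than that on the Z-alkene path, 1.1 kcal/mol.

How far does the gap hang on the method? Read the two barriers once more, now at the level of the geometries. The barrier in electronic energy above the reactant at its lowest located minimum at B3LYP-D3(BJ)/def2-SVP in the gas phase on the Z-alkene path, 21.7 kcal/mol, is lower than that on the E-alkene path, 33.4 kcal/mol.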